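The forecaster could see the drawn structures and the bonds that change, with the level and the medium named; it could see no number of the calculation. The structures are these: `Clc1cccc([C@@H:7]2[CH:2]=[CH:5][CH2:10][CH:6]=[CH:3]2)c1>>Clc1cccc(-[c:7]2[cH:2][cH:5][cH:10][cH:6][cH:3]2)c1.[H][H]`. The step drawn here, read from left to right, is a loss of dihydrogen from a cyclohexa-1,4-diene to an arene. The central ring of the reactant has six atoms. C7 carries H7 and the chlorophenyl group, and C10, across the ring, carries H10. C2-C5 and C6-C3 are drawn as double bonds. The bonds H7-C7 and C10-H10 break, and H7-H10 forms. So much is on the page. What has to be known is how much the step costs, how long the breaking bonds are at the top of the climb, and where along the way the transition state lies.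

The forecaster reasoned that the cost lay in stretching two carbon-hydrogen bonds at once, mistaking them for strong ones, though both are doubly allylic and so weak for carbon-hydrogen bonds. It expected the forming H7-H10 bond and the growing arene ring to repay that stretch only in part. The forecaster judged that benzylic help at C7 would trim the cost only slightly. The forecaster reasoned that a benzylic C7 would tolerate a weakened H7-C7 bond a little better than C10 would tolerate a weakened C10-H10 bond. It expected H7-C7 to stretch somewhat further than C10-H10 at the transition state. The forecaster argued that the strong pull toward the arene should keep the transition state from being late. It judged that the stretched carbon-hydrogen bonds and an H7-H10 distance near a real bond would make the transition state central.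

How high is the climb, then? An energy needs its convention fixed: barriers are counted from the reactant at its lowest located minimum; unless something else is named they are given in free energy (harmonic, 1 M), in the gas phase, at B3LYP-D3(BJ)/def2-SVP. On that footing the calculation gives a 41.3 kcal/mol barrier in free energy (harmonic, 1 M) above the reactant at its lowest located minimum at B3LYP-D3(BJ)/def2-SVP in the gas phase. The blind forecast of 42.0 kcal/mol for the barrier in free energy (harmonic, 1 M) above the reactant at its lowest located minimum at B3LYP-D3(BJ)/def2-SVP in the gas phase came out 0.7 kcal/mol too high, which counts as a hit.

What about the bond at C7? The optimised structures have an H7-C7 distance of 1.11 Å at the reactant end of the path and an H7-C7 distance of 1.50 Å at the transition state. The forecast of 1.48 Å for H7-C7 came out 0.02 Å too short, which counts as a hit. The same question goes to C10, where the path carries a C10-H10 distance of 1.11 Å at the reactant end of the path and a C10-H10 distance of 1.46 Å at the transition state. The forecast of 1.42 Å for C10-H10 came out 0.04 Å too short, which counts as a hit. Side by side, H7-C7 at the transition state, 1.50 Å, is longer than C10-H10, 1.46 Å. Between the two hydrogens the calculation has an H7-H10 distance of 1.05 Å at the transition state, to be read against an H7-H10 distance of 0.76 Å at the product end of the path.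

Lengths say where the atoms sit; the electrons need a second measure. By bond order is meant the Wiberg bond order in the IAO basis, by charge the IAO charge. What happens to the charge on the two hydrogens? One departing hydrogen shows 0.13 e on H7 at the reactant end of the path and 0.03 e on H7 at the transition state. Its partner shows 0.14 e on H10 at the reactant end of the path and 0.04 e on H10 at the transition state.

Which bonds of the ring share in the change? Around C7 the calculation has a C7-C2 bond order of 1.16 and a C7-C3 bond order of 1.15. Around C10 stand a C5-C10 bond order of 1.17 and a C10-C6 bond order of 1.17. The two bonds drawn double have a C2-C5 bond order of 1.72 and a C6-C3 bond order of 1.72.

And the bonds that break and form? The bond order of H7-C7 at the transition state, 0.46, and that of C10-H10, 0.49, are about the same, beside an H7-H10 bond order of 0.40 at the transition state.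

How does the path run? The path runs in one stage, and along the path H7-C7 and C10-H10 change together. H7-C7 and C10-H10 are about equally far along at the transition state, with a synchronicity of 0.94 at the transition state.

One question remains: how far has each bond come at the saddle point? H7-C7 has covered 50% of the way to its product bond order at the transition state, and C10-H10 has covered 48% of the way to its product bond order. On the forming bond, H7-H10 has covered 40% of the way to its product bond order. The three forming and breaking bonds have made 46% of their change in bond order on average. The blind forecast that the transition state would be central holds: the transition state is central.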